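Here is the problem for today. Take the step `C[C:2](C)=[CH2:4].C=[C:5](C)[CH:3]=O>>C=[C:5](C)[CH2:4][C:2](C)(C)[CH:3]=O`, in which two molecules give one. How high is the barrier, and what are the lengths of C5-C4, C3-C2 and C5-C3 at the transition state? The saddle point and the energies are the RGD1 data set's: electronic energies at B3LYP-D3/TZVP in the gas phase, each side as the set optimised it, each molecule on its own. The set assigned the saddle point to this reaction with a trained classifier and reports no path followed from it at a DFT level. Bond orders (Wiberg, IAO basis) and IAO charges are ours, at B3LYP-D3(BJ)/def2-SVP on the set's geometries.

Now the solution, and you begin with the drawings. In `C[C:2](C)=[CH2:4]` the carbon C2 bears two methyl groups and is doubly bonded to the methylene carbon C4. In `C=[C:5](C)[CH:3]=O` the aldehyde carbon C3 is attached to C5, which bears a methyl group and a methylene group. Look at the product `C=[C:5](C)[CH2:4][C:2](C)(C)[CH:3]=O`. What sits next to what there? C3 is bonded to C2, and C5 is bonded to C4. So C3-C2 forms, C5-C4 forms, and C5-C3 breaks, while C2-C4 drops to a single bond. The aldehyde group and its former neighbour have been placed on the two carbons of the alkene.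

What kind of transition state does that ask for? Count the reacting atoms with me: C2, C4, C5 and C3, a ring of four atoms.

How are the three distances in that ring? The optimised saddle point has lengths of 2.04 Å for C5-C4 and 1.71 Å for C3-C2 and 1.73 Å for C5-C3 at the transition state.

Which of the changing bonds has come further? On the two new bonds, C3-C2 is further along than C5-C4 at the transition state: C3-C2 stands at 71% of its change in bond order at the transition state, and C5-C4 stands at 38% of its change in bond order. For the breaking bond, C5-C3 stands at 35% of its change in bond order.

And where does the alkene bond stand? You find a C2-C4 bond order of 1.14.

How high is the climb? The calculation gives a 68.7 kcal/mol barrier above the separate reactants. What does the product side look like in energy? The step comes with a reaction energy of -14.9 kcal/mol. For the way back you have an 83.6 kcal/mol reverse barrier above the product.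

In short: a barrier of 68.7 kcal/mol above the separate reactants at B3LYP-D3/TZVP; C5-C4 at 2.04 Å and C3-C2 at 1.71 Å and C5-C3 at 1.73 Å at the transition state.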